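`Fc1cccc([N:6]=[N+:9]=[N-:8])c1.CO[CH:4]=[CH2:3]`

Look at the ring of five reacting atoms at the saddle point, N6, N9, N8, C3 and C4, and keep it in view as you read the step as drawn: `Fc1cccc([N:6]=[N+:9]=[N-:8])c1.CO[CH:4]=[CH2:3]>>CO[C@@H:4]1[N:6](c2cccc(F)c2)[N:9]=[N:8][CH2:3]1`. As drawn, from left to right, this step is a 1,3-dipolar cycloaddition of an azide to an alkene. What can you read off the drawing? The azide `[N-:8]=[N+:9]=[N:6]c1cccc(F)c1` carries its fluorine-bearing benzene ring on N6, and the chain runs from N6 through N9 to N8. The alkene `[CH2:3]=[CH:4]OC` has the methoxy group on C4, and C3 is its methylene end. What has to happen to reach `CO[C@H:4]1[CH2:3][N:8]=[N:9][N:6]1c1cccc(F)c1`? N6-C4 forms and N8-C3 forms. C4-C3 drops to a single bond, and N6-N9 drops to a single bond. That leaves you with three questions. How high is the barrier? How far does that number differ from level to level? And what is the reaction energy at each level?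

Begin with where the structures come from. The saddle point and the minima on both sides were optimised at B3LYP-D3(BJ)/def2-SVP, and each other level you meet here is a single point on those geometries. The level is B3LYP-D3(BJ)/def2-SVP in the gas phase, the energies are given in electronic energy and a barrier is counted from the separated molecules, unless something else is named. Now hold the geometries still and ask about the level alone. What does the first single-point level do? From B3LYP-D3(BJ)/def2-SVP to PBE0-D3(BJ)/def2-TZVP//B3LYP-D3(BJ)/def2-SVP the barrier, counted from the separated molecules, rises by 3.3 kcal/mol; both barriers are in electronic energy in the gas phase. And the second? From B3LYP-D3(BJ)/def2-SVP to ωB97X-D/6-311+G(d,p)//B3LYP-D3(BJ)/def2-SVP the barrier, counted from the separated molecules, rises by 5.6 kcal/mol; both barriers are in electronic energy in the gas phase.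

So much for the shifts. What are the barriers themselves, with the geometry's own level at the head of the list? On the geometries optimised at B3LYP-D3(BJ)/def2-SVP, the saddle point's and those of the minima on both sides, the barrier in electronic energy above the separated molecules in the gas phase comes to 12.3 kcal/mol at B3LYP-D3(BJ)/def2-SVP, 15.6 kcal/mol at PBE0-D3(BJ)/def2-TZVP and 17.9 kcal/mol at ωB97X-D/6-311+G(d,p).

Now compare the two ends of the step, with the azide and the alkene on one side and `CO[C@H]1CN=NN1c1cccc(F)c1` on the other. For this pair the calculation has a reaction energy of -28.6 kcal/mol at B3LYP-D3(BJ)/def2-SVP in the gas phase, in electronic energy, between the separate, relaxed molecules of the two sides. The first single point brings a reaction energy of -31.1 kcal/mol at PBE0-D3(BJ)/def2-TZVP//B3LYP-D3(BJ)/def2-SVP in the gas phase, in electronic energy, between the separate, relaxed molecules of the two sides. The second one brings a reaction energy of -32.5 kcal/mol at ωB97X-D/6-311+G(d,p)//B3LYP-D3(BJ)/def2-SVP in the gas phase, in electronic energy, between the separate, relaxed molecules of the two sides.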